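`[CH2:1]=[CH:3][CH:9]=[CH2:5].C/[N:7]=[CH:6]/C1CCC1`

The ring to keep in view has six atoms: C1, C3, C9 and C5 from the diene, then N7 and C6 from its partner, and the bonds change around that ring at the transition state. The step as drawn: `[CH2:1]=[CH:3][CH:9]=[CH2:5].C/[N:7]=[CH:6]/C1CCC1>>C[N:7]1[CH2:5][CH:9]=[CH:3][CH2:1][C@H:6]1C1CCC1`. The step drawn here, read from left to right, is a hetero-Diels-Alder reaction of a diene with a heterodienophile. Reading the drawing, C1-C6 forms and C5-N7 forms, so the ring closes through those two new bonds. C1-C3 drops to a single bond. C9-C5 drops to a single bond. C3-C9 rises to a double bond. C6-N7 drops to a single bond, and N7 keeps its methyl group while C6 keeps its cyclobutyl group. The transition state is exo, with the cyclobutyl group as reference group.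

Now the questions for later me. How high is the barrier of this one saddle point? From which starting point is it counted? How far does the number move when the method changes and the geometries stay put?

Before any number, the convention: what follows is electronic energy at ωB97M-V/def2-TZVP on geometries from B3LYP-D3(BJ)/def2-SVP in the gas phase, with each barrier counted from the separated molecules, wherever nothing else is named. The step then has a barrier of 23.4 kcal/mol at ωB97M-V/def2-TZVP//B3LYP-D3(BJ)/def2-SVP in the gas phase, in electronic energy, above the separated molecules. The two partners also form a complex, a minimum at the reactant end of the path and a starting point of its own. This second zero gives a barrier of 24.5 kcal/mol at ωB97M-V/def2-TZVP//B3LYP-D3(BJ)/def2-SVP in the gas phase, in electronic energy, above the complex of the two partners. And on the geometries' own method, how far apart do the two zeros lie? Counted from the complex of the two partners the barrier in electronic energy at B3LYP-D3(BJ)/def2-SVP in the gas phase is 2.0 kcal/mol higher than counted from the separated molecules. The depth of the complex is no sharp number here: in a double-zeta basis close partners borrow each other's basis functions, and that lowers both the complex and the transition state by a few kcal/mol against the separated molecules.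

Next I keep the structures fixed and change only the method behind the energy. Side by side, the barrier in electronic energy above the separated molecules in the gas phase, always with the saddle point and the minima on both sides as optimised at B3LYP-D3(BJ)/def2-SVP, comes to 18.0 kcal/mol at B3LYP-D3(BJ)/def2-SVP, 28.1 kcal/mol at B3LYP/6-31G(d), 22.5 kcal/mol at ωB97X-D/6-311+G(d,p), 23.9 kcal/mol at ωB97X-D/def2-TZVP and 23.4 kcal/mol at ωB97M-V/def2-TZVP. Each shift deserves a line of its own in these notes. For the first, with B3LYP-D3(BJ)/def2-SVP as the reference, B3LYP/6-31G(d)//B3LYP-D3(BJ)/def2-SVP gives a barrier, counted from the separated molecules, that is 10.1 kcal/mol higher, in electronic energy in the gas phase. For the second, with B3LYP-D3(BJ)/def2-SVP as the reference, ωB97X-D/6-311+G(d,p)//B3LYP-D3(BJ)/def2-SVP gives a barrier, counted from the separated molecules, that is 4.5 kcal/mol higher, in electronic energy in the gas phase. For the third, with B3LYP-D3(BJ)/def2-SVP as the reference, ωB97X-D/def2-TZVP//B3LYP-D3(BJ)/def2-SVP gives a barrier, counted from the separated molecules, that is 5.9 kcal/mol higher, in electronic energy in the gas phase.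

What remains is where the step leads. The path has a reaction energy of -30.2 kcal/mol at B3LYP-D3(BJ)/def2-SVP in the gas phase, in electronic energy, between the minima at the two ends of the path. The step shows a reaction energy of -31.5 kcal/mol at ωB97M-V/def2-TZVP//B3LYP-D3(BJ)/def2-SVP in the gas phase, in electronic energy, between the minima at the two ends of the path.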